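What lay before the forecaster were the structures, the bonds that change, the level and the medium; no number of the calculation lay before it. The reaction as drawn is `C[C:5]1(C)[CH:7]=[CH:4][C:3](=O)[CH2:1][CH2:8]1>>C[C:5](C)=[CH:7][CH:4]=[C:3]=O.[CH2:1]=[CH2:8]`. The ring holds six atoms: C1, C3, C4, C7, C5 and C8. C3 bears the carbonyl oxygen, C5 bears two methyl groups, C1 and C8 are methylene carbons, and C4 and C7 share the ring double bond. As drawn, C5-C8 and C1-C3 break, C7-C4 drops to a single bond, and C8-C1, C3-C4 and C5-C7 rise to double bonds. Two fragments leave: ethylene from C1 and C8, and a ketene that carries the C5-C7 double bond.

The forecaster reasoned that this fragmentation would trade two strong single bonds for two new pi bonds. It expected the step to be strongly uphill for that reason. The forecaster thought that one of the new pi bonds would sit in a cumulated ketene that would not be especially stable. The forecaster reasoned that the barrier should come to the bond-breaking cost less a partial compensation from the new pi bonds and the conjugation of the ketene fragment. The forecaster concluded that the saddle point would be late because the step should be so uphill. The two methyl groups on C5 were expected to stabilise the electron deficiency or radical character developing there as C5-C8 stretched. The forecaster argued that this should make C5-C8 the longer bond at the saddle point. The forecaster thought that cleavage of C1-C3 beside the carbonyl would have to build the ketene pi system and that this would be less comfortable. C1-C3 was therefore expected to trail and to be the shorter bond at the saddle point.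

The optimised saddle point has a single imaginary frequency of 550i cm-1, and the path has a single stage. Of the stretching of the two breaking bonds in the imaginary mode, C5-C8 makes up 40%. Take C5-C8: the calculation starts from a C5-C8 distance of 1.54 Å at the reactant end of the path and reaches a C5-C8 distance of 2.32 Å at the transition state. The forecast of 2.40 Å for C5-C8 was 0.08 Å too long, which counts as a hit. For C1-C3 the pair of values is a C1-C3 distance of 1.52 Å at the reactant end of the path and a C1-C3 distance of 2.17 Å at the transition state. The forecast of 2.15 Å for C1-C3 was 0.02 Å too short, which counts as a hit. Set side by side, C1-C3 at the transition state, 2.17 Å, is shorter than C5-C8, 2.32 Å.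

How far have the drawn changes gone at this point of the path? Here the charges are IAO charges and the bond orders are of Wiberg's kind, in the IAO basis, at B3LYP-D3(BJ)/def2-SVP. The bond order of C5-C8 at the transition state, 0.29, and that of C1-C3, 0.34, are about the same. The ethylene fragment shows a bond order of 1.55 for C8-C1 at the transition state. Along the chain of the ketene fragment stand a bond order of 1.37 for C3-C4, a bond order of 1.36 for C7-C4 and a bond order of 1.46 for C5-C7. C5-C8 stands at 70% of its change in bond order, and C1-C3 stands at 65% of its change in bond order. The two breaking bonds have made 68% of their change in bond order on average. As for the position of the saddle point along the path, the blind forecast that the transition state would be late holds: the saddle point is late.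

What remains is the energy of the step. Throughout, unless something else is named, an energy here is an electronic energy at ωB97M-V/def2-TZVP on geometries from B3LYP-D3(BJ)/def2-SVP in the gas phase, and a barrier is counted from the minimum at the reactant end of the path. The fragmentation comes with a reaction energy in electronic energy between the minima at the two ends of the path at ωB97M-V/def2-TZVP//B3LYP-D3(BJ)/def2-SVP in the gas phase that comes to 49.6 kcal/mol. For the climb, the calculation gives a barrier of 75.3 kcal/mol in electronic energy above the minimum at the reactant end of the path at ωB97M-V/def2-TZVP//B3LYP-D3(BJ)/def2-SVP in the gas phase. The blind forecast of 57.0 kcal/mol for the barrier in electronic energy above the minimum at the reactant end of the path at ωB97M-V/def2-TZVP//B3LYP-D3(BJ)/def2-SVP in the gas phase was 18.3 kcal/mol too low.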